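We have two molecules on the board, and here is the whole step on one line: `COC(=O)CC(C)(C)[C:6]#[CH:3].C[S:8][OH:4]>>COC(=O)CC(C)(C)/[CH:6]=[CH:3]/[S@@:8](C)=[O:4]`. C3 is the alkyne end and carries one hydrogen. Its neighbour C6 is bonded to a quaternary carbon with two methyl groups, and a methylene group links that carbon to the ester group. In the partner, S8 carries a methyl group and O4, and O4 carries H4. Reading across the arrow, C6-H4 forms, C3-S8 forms and O4-H4 breaks. S8 keeps O4, with S8-O4 going from single to double, and C6-C3 is drawn triple on the left and double on the right.

As drawn, from left to right, this step is a syn addition of a sulfenic acid to an alkyne over five centres, giving the vinyl sulfoxide.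

How high is the saddle point between these two ends? How does that height read as we go from one kind of energy to the next? And where does the step end? Every barrier we write up now belongs to one and the same saddle point.

The level is ωB97M-V/def2-TZVP//B3LYP-D3(BJ)/def2-SVP in the gas phase, the energies are given in electronic energy and a barrier is counted from the separated molecules, unless something else is named. We begin with the bare number, and the calculation places the saddle point at a barrier of 13.6 kcal/mol in electronic energy above the separated molecules at ωB97M-V/def2-TZVP//B3LYP-D3(BJ)/def2-SVP in the gas phase. What happens once we include the zero-point energy? We then write a barrier of 12.4 kcal/mol in electronic energy with zero-point energy above the separated molecules at ωB97M-V/def2-TZVP//B3LYP-D3(BJ)/def2-SVP in the gas phase. Enthalpy is the next kind on our list, and here we have a barrier of 11.7 kcal/mol in enthalpy above the separated molecules at ωB97M-V/def2-TZVP//B3LYP-D3(BJ)/def2-SVP in the gas phase.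

Now we turn to free energy, still with the harmonic treatment, and we arrive at a barrier of 25.1 kcal/mol in free energy (harmonic, 1 atm) above the separated molecules at ωB97M-V/def2-TZVP//B3LYP-D3(BJ)/def2-SVP in the gas phase. What about the treatment of the low modes? With that change, the board reads a barrier of 25.7 kcal/mol in free energy (low modes after Grimme, 1 atm) above the separated molecules at ωB97M-V/def2-TZVP//B3LYP-D3(BJ)/def2-SVP in the gas phase.

One choice remains for us. The standard state of a free energy for dissolved molecules is the reference concentration that every species is taken to have, a fixed number of moles per litre in place of a fixed pressure. On that footing, the harmonic treatment gives a barrier of 23.2 kcal/mol in free energy (harmonic, 1 M) above the separated molecules at ωB97M-V/def2-TZVP//B3LYP-D3(BJ)/def2-SVP in the gas phase. With the low modes after Grimme, we write a barrier of 23.8 kcal/mol in free energy (low modes after Grimme, 1 M) above the separated molecules at ωB97M-V/def2-TZVP//B3LYP-D3(BJ)/def2-SVP in the gas phase.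

Now we follow the path to the vinyl sulfoxide. The geometry level has a reaction energy that comes to -15.7 kcal/mol in electronic energy between the minima at the two ends of the path at B3LYP-D3(BJ)/def2-SVP in the gas phase. The step ends with a reaction energy that comes to -24.3 kcal/mol in electronic energy between the minima at the two ends of the path at ωB97M-V/def2-TZVP//B3LYP-D3(BJ)/def2-SVP in the gas phase.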